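`C[C:7]1=[C:9](C)[CH:1](O)[C:2]1=O`

On C1 of `C[C:7]1=[C:9](C)[CH:1](O)[C:2]1=O>>C[C:7](=[C:2]=O)/[C:9](C)=[CH:1]/O` sit a hydroxyl group and one hydrogen; C2 next to it holds the carbonyl oxygen, and C7 and C9 carry one methyl group each. Sorted by what happens to the bonds, this step stands with steps that start from one molecule, from a public data set, recomputed at one level, in which likewise a carbon-carbon bond breaks, two carbon-carbon single bonds become double bonds and a carbon-carbon double bond becomes a single bond. Of a structure only the changing bonds, and which of them have an atom in common, decide on membership; 10 non-hydrogen atoms is the largest member's size.

The starting molecule is a four-membered carbon ring. Its one double bond joins C7 and C9, C2 is the ketone carbon between C7 and C1, and C1 is the saturated ring carbon, bonded to C2 and C9. The bond that breaks, C1-C2, joins the two oxygen-bearing carbons, and its loss opens the ring. The C1-C9 bond, a single bond in the ring, rises to a double bond. The C9-C7 bond drops to a single bond. The C2-C7 bond rises to a double bond. At the saddle point the reacting atoms C1, C2, C7 and C9 form a ring of four atoms. The product is an open chain in which C2 stands between C7 and the oxygen, with a double bond to each of them, and C1, at the chain's end, bears the hydroxyl group and one hydrogen on the new double bond to C9. The drawing places that hydroxyl group and C7 on opposite sides of this double bond.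

B3LYP-D3(BJ)/def2-SVP for energies, geometries and harmonic frequencies alike, an ideal gas at 298.15 K and 1 atm; in this class one molecule passes through the saddle point, and barriers count from the minimum at the reactant end of the path. The Gibbs free energy of activation is the electronic barrier plus the changes in zero-point energy and thermal enthalpy, plus the entropy term, which is minus the temperature times the change in entropy. This step's barrier is 24.0 kcal/mol in electronic energy and 22.0 kcal/mol in free energy: a correction of -2.0 kcal/mol. The entropy term alone comes to -0.4 kcal/mol: a single molecule keeps its translation and nearly all its rotation on the way to the saddle point. 35 steps counted for the class: a median correction of -1.6 kcal/mol, four in five between -2.6 kcal/mol and -1.0 kcal/mol; this step's correction lies inside that range. To estimate a further step of this class, take 1.6 kcal/mol off its electronic barrier and expect to be within 1.0 kcal/mol, as for at least four in five counted steps. Checked on this step itself: 22.4 kcal/mol from the rule, 22.0 kcal/mol from the calculation, a distance of 0.4 kcal/mol, inside the margin.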